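The bonds to be made and broken are read from the labels of `c1cc(cc(C)c1C)-c1cnc2ccc[n:7]c2c1.c1(F)ccc([CH2:1][Br:2])cc1>>c1ccc2ncc(cc2[n+:7]1[CH2:1]c1ccc(F)cc1)-c1cc(c(cc1)C)C.[Br-:2]`: N7-C1 forms and C1-Br2 breaks. What happens here is an SN2 attack on an alkyl halide by a pyridine-type ring nitrogen. In the substrate, N7 is a ring nitrogen of the fused bicyclic heteroarene and carries no substituent; C1 is the methylene carbon of the fluorobenzyl bromide, bonded to Br2. In the product, N7 bears a formal positive charge and the fluorobenzyl group, and Br2 is a bromide anion. How high is the barrier of this step? What becomes of that number when the kind of energy changes, or when the zero of the count moves?

To place a height on the saddle point, one convention is needed: energies are gas-phase electronic energy, counted from the isolated molecules, save where noted. A neural network potential named OrbMol v2 produced both geometries and energies. For this step the calculation returns a barrier of 25.0 kcal/mol above the separated molecules, in electronic energy. The path was traced from one starting conformer.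

The next question is the kind of energy, taken beyond the bare electronic energy. In the treatment of low modes after Grimme, each vibration's entropy lies between that of a harmonic oscillator and that of a free rotor, the softer the vibration the closer to the rotor, while zero-point energy and enthalpy stay harmonic. The same saddle point then carries a barrier of 40.1 kcal/mol above the separated molecules, in free energy (Grimme's treatment of low modes, 1 atm and 298 K). On the scale of free energy, the barrier counted from the isolated molecules is 15.1 kcal/mol higher than in electronic energy.

From where is the barrier counted? The separated molecules are one zero, and the pair formed by the two partners is another. With that second zero the saddle point has a barrier of 32.9 kcal/mol above the complex of the two partners, in electronic energy. Counting from the complex of both partners instead of the separated molecules adds 7.9 kcal/mol to the electronic barrier. The counterpart for the other kind of energy is a barrier of 34.2 kcal/mol above the complex of the two partners, in free energy. The potential mimics ωB97M-V with def2-TZVPD.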